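Take the azide `CS(=O)(=O)[N:5]=[N+:6]=[N-:1]`. Its sulfonyl group sits on N5, N6 stands in the middle of the chain, and N1 is the bare end. Its partner in the 2-furyl member is the alkyne `c1coc([C:4]#[CH:9])c1`: C4 carries the group that varies, and C9 carries a hydrogen. Drawn in full, the reaction is `CS(=O)(=O)[N:5]=[N+:6]=[N-:1].c1coc([C:4]#[CH:9])c1>>CS(=O)(=O)[n:5]1[n:6][n:1][cH:9][c:4]1-c1ccco1`. Two bonds form in the same step, N5-C4 and N1-C9, and the product has a ring of five atoms. In that ring the sulfonyl group on N5 and the group on C4 stand on neighbouring atoms.

What differs from member to member? The azide stays the same in all six, and the change sits directly on C4. In four members a ring is joined to C4 through a ring carbon. The two furyl members have a ring of five atoms: in the 2-furyl member the link stands next to the ring oxygen, and in the 3-furyl member `[CH:9]#[C:4]c1ccoc1` one atom away from it. The 4-pyridyl member `[CH:9]#[C:4]c1ccncc1` and the 4-bromophenyl member `[CH:9]#[C:4]c1ccc(Br)cc1` have a ring of six atoms, with the ring nitrogen or the bromine opposite the link. In the other two, `[CH:9]#[C:4]C(F)F` and `[CH:9]#[C:4]C(OC)OC`, C4 carries an open-chain carbon with one hydrogen on it, and beside that hydrogen two fluorines in the difluoromethyl member and two methoxy groups in the dimethoxymethyl member.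

How high is the climb to the transition state for each of them? The level is ωB97M-V/def2-TZVP//B3LYP-D3(BJ)/def2-SVP in the gas phase, the energies are given in electronic energy and a barrier is counted from the separated molecules, unless something else is named. The lowest barriers in electronic energy above the separated molecules at ωB97M-V/def2-TZVP//B3LYP-D3(BJ)/def2-SVP in the gas phase in the series are about the same: 16.7 kcal/mol for the dimethoxymethyl member and 17.5 kcal/mol for the difluoromethyl member. Between the two furyl members, the barrier in electronic energy above the separated molecules at ωB97M-V/def2-TZVP//B3LYP-D3(BJ)/def2-SVP in the gas phase for the 2-furyl member, 19.5 kcal/mol, is lower than that for the 3-furyl member, 20.8 kcal/mol. For the pyridine ring the calculation has a barrier for the 4-pyridyl member of 20.3 kcal/mol in electronic energy above the separated molecules at ωB97M-V/def2-TZVP//B3LYP-D3(BJ)/def2-SVP in the gas phase. Beside it stands a barrier for the 4-bromophenyl member of 20.3 kcal/mol in electronic energy above the separated molecules at ωB97M-V/def2-TZVP//B3LYP-D3(BJ)/def2-SVP in the gas phase. The six members cover a range of 4.1 kcal/mol between the lowest and the highest value of the barrier in electronic energy above the separated molecules at ωB97M-V/def2-TZVP//B3LYP-D3(BJ)/def2-SVP in the gas phase in the series.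

Which other quantity changes along with these barriers? One quantity at a time, starting with the reaction energy. The two furyl members come to a reaction energy for the 2-furyl member of -64.6 kcal/mol in electronic energy between the separate, relaxed molecules of the two sides at ωB97M-V/def2-TZVP//B3LYP-D3(BJ)/def2-SVP in the gas phase and a reaction energy for the 3-furyl member of -64.0 kcal/mol in electronic energy between the separate, relaxed molecules of the two sides at ωB97M-V/def2-TZVP//B3LYP-D3(BJ)/def2-SVP in the gas phase. The rings of six atoms stand at a reaction energy for the 4-pyridyl member of -63.2 kcal/mol in electronic energy between the separate, relaxed molecules of the two sides at ωB97M-V/def2-TZVP//B3LYP-D3(BJ)/def2-SVP in the gas phase and a reaction energy for the 4-bromophenyl member of -63.4 kcal/mol in electronic energy between the separate, relaxed molecules of the two sides at ωB97M-V/def2-TZVP//B3LYP-D3(BJ)/def2-SVP in the gas phase. The open-chain groups stand at a reaction energy for the difluoromethyl member of -67.4 kcal/mol in electronic energy between the separate, relaxed molecules of the two sides at ωB97M-V/def2-TZVP//B3LYP-D3(BJ)/def2-SVP in the gas phase and a reaction energy for the dimethoxymethyl member of -68.2 kcal/mol in electronic energy between the separate, relaxed molecules of the two sides at ωB97M-V/def2-TZVP//B3LYP-D3(BJ)/def2-SVP in the gas phase. Does the reaction energy go along with the barrier here?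

Among the six members, in every pair that differs in both, the lower barrier in electronic energy above the separated molecules at ωB97M-V/def2-TZVP//B3LYP-D3(BJ)/def2-SVP in the gas phase goes with the lower reaction energy between the separate, relaxed molecules of the two sides; in one further pair the barrier differs though the reaction energy does not.

The next quantities belong to the transition state itself. For what comes now, by bond order is meant the Wiberg bond order in the IAO basis, by charge the IAO charge, at B3LYP-D3(BJ)/def2-SVP. Where on the path does the transition state stand? The transition state is early in all six members. What are its distances? One new bond is N1-C9, the one at the carbon with the hydrogen: in rising order of the length of N1-C9 at the transition state: the 4-bromophenyl member, 2.03 Å, and the 4-pyridyl member, 2.03 Å, and the 3-furyl member, 2.04 Å, and the 2-furyl member, 2.05 Å, about the same; the dimethoxymethyl member, 2.14 Å, and the difluoromethyl member, 2.15 Å, about the same. Does the N1-C9 distance at the transition state go along with the barrier?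

Among the six members, in every pair that differs in both, the lower barrier in electronic energy above the separated molecules at ωB97M-V/def2-TZVP//B3LYP-D3(BJ)/def2-SVP in the gas phase goes with the longer N1-C9 distance at the transition state; in one further pair the barrier differs though that distance does not.

The other new bond is N5-C4, at the carbon with the varied group. The optimised structures have an N5-C4 distance of 2.32 Å at the transition state of the 2-furyl member, an N5-C4 distance of 2.32 Å at the transition state of the 3-furyl member and an N5-C4 distance of 2.31 Å at the transition state of the 4-bromophenyl member. The remaining three have an N5-C4 distance of 2.28 Å at the transition state of the 4-pyridyl member, an N5-C4 distance of 2.17 Å at the transition state of the difluoromethyl member and an N5-C4 distance of 2.20 Å at the transition state of the dimethoxymethyl member. Does the N5-C4 distance at the transition state go along with the barrier?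

Among the six members, in every pair that differs in both, the lower barrier in electronic energy above the separated molecules at ωB97M-V/def2-TZVP//B3LYP-D3(BJ)/def2-SVP in the gas phase goes with the shorter N5-C4 distance at the transition state; in one further pair the barrier differs though that distance does not.

Two members remain to look at, those with an open-chain carbon on C4. How do the two new bonds stand to each other in them? At the transition state of the difluoromethyl member, N1-C9 and N5-C4 are about equally far along. At the transition state of the dimethoxymethyl member, N1-C9 and N5-C4 are about equally far along.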